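Let us put the two molecules on the board and read what sits around the reacting atoms. The sulfide is `C=C(C)[S:7]C`. Its sulfur S7 carries a methyl group on one side and an isopropenyl group on the other. The peracid is `C[C:1](=[O:9])[O:6][OH:2]`. Its carbon C1 bears a methyl group, the carbonyl oxygen O9 and the oxygen O6. O6 is joined to the terminal oxygen O2, and O2 holds the hydrogen H2. The products are the sulfoxide `C=C(C)[S@:7](C)=[O:2]` and the acid `C[C:1](=[O:6])[OH:9]`. On the way S7-O2 forms and H2-O9 forms, while O2-H2 breaks and O2-O6 breaks.

What would one say from the drawing alone? The forecaster reasoned that a sulfur lone pair pushes into the antibonding orbital of the peroxide bond. It thought that the isopropenyl group draws off some lone pair density and that the acetyl group steadies the negative charge growing on the leaving oxygens. From this the forecaster expected a barrier that stays low among oxidations of this kind. It reasoned that the oxidation gives off much energy, so the transition state should be early. The forecaster argued that O2 would not turn acidic until it had lost O6 and taken on sulfur. It therefore expected the peroxide bond to give way ahead of the bond from O2 to hydrogen. The forecaster pictured two stages through one transition state, oxygen transfer and then a proton relay.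

Now we walk along the computed path, and we need our conventions. For the energies, the level is B3LYP-D3(BJ)/def2-SVP in the gas phase and the energies are given in electronic energy, unless something else is named; a barrier is counted from the complex of the two partners. For the bonds, by bond order is meant the Wiberg bond order in the IAO basis, by charge the IAO charge.

Where is the top of the climb, and where do the four bonds stand there? We look at the sulfur-oxygen contact, at the peroxide bond, and at the hydrogen between its two oxygens: 41% into the stretch of the path in which the bonds change, the electronic energy at B3LYP-D3(BJ)/def2-SVP in the gas phase stands at 12.8 kcal/mol above the complex of the two partners; S7-O2 is 2.13 Å long (bond order 0.45), H2-O9 is 1.66 Å long (0.14), O2-H2 is 1.01 Å long (0.72), O2-O6 is 1.85 Å long (0.49). The height of this point is a 12.8 kcal/mol barrier in electronic energy above the complex of the two partners at B3LYP-D3(BJ)/def2-SVP in the gas phase. On the same geometry, the second level returns a 20.3 kcal/mol barrier in electronic energy above the complex of the two partners at ωB97M-V/def2-TZVP//B3LYP-D3(BJ)/def2-SVP in the gas phase. As to the height, the blind forecast of 13.0 kcal/mol for the barrier in electronic energy above the complex of the two partners at B3LYP-D3(BJ)/def2-SVP in the gas phase lies 0.2 kcal/mol over the calculated value and counts as a hit. Concerning the place of the saddle point, the blind forecast that the transition state would be early holds: judged by how far the bond changes have come, the transition state is early.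

Past the top, the thing to watch is the hydrogen H2 and which oxygen has it. Further on, 74% into the stretch of the path in which the bonds change, the electronic energy at B3LYP-D3(BJ)/def2-SVP in the gas phase stands at 6.9 kcal/mol above the complex of the two partners; S7-O2 is 1.82 Å long (bond order 0.78), H2-O9 is 1.54 Å long (0.23), O2-H2 is 1.07 Å long (0.62), O2-O6 is 2.14 Å long (0.18).

That leaves the question of sequence among the bonds. Along the path S7-O2 changes before O2-H2, and along the path H2-O9 and O2-H2 change together. For the peroxide bond against the proton: the blind forecast that O2-O6 would change before O2-H2 along the path holds: along the path O2-O6 changes before O2-H2. Finally we ask how many stages the path shows. The forecast that the path would run in two stages does not hold: the path has a single stage.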